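`COC(=O)[C@@H:4]1[CH2:8][N:2]1[N:9]=O`

The reactant is a three-membered ring of N2, C4 and C8. C4 carries the methyl ester group and one hydrogen, C8 is a methylene end with two hydrogens, and N2 carries the nitroso group through N9. The step as drawn is `COC(=O)[C@@H:4]1[CH2:8][N:2]1[N:9]=O>>COC(=O)[CH:4]=[CH2:8].O=[N+:9]=[N-:2]`.

The step drawn here, read from left to right, is a cheletropic loss of nitrous oxide from an N-nitrosoaziridine.

Reading across the arrow, two bonds break: C4-N2 and C8-N2, the two ring bonds at N2. The ring is gone on the right. N2 leaves with N9 and its oxygen, and C4 and C8 stay joined in the ester. C4-C8 rises to a double bond, and N2-N9 rises to a double bond. N9 is drawn with a double bond to oxygen on both sides of the arrow, and on the right it carries a formal plus charge, with a formal minus charge on N2. The ester group itself is drawn alike on both sides.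

What the drawing leaves open is the timing of the ring opening and the place of the transition state on the path. As drawn, the two ring carbons differ: C4 bears the ester group, C8 two hydrogens. Bond orders are Wiberg bond orders in the IAO basis. Do C4-N2 and C8-N2 change together, or one after the other?

Along the path C4-N2 changes before C8-N2. Along the path the bonds change in one stage.

For the path itself, energies are given in electronic energy at B3LYP-D3(BJ)/def2-SVP in the gas phase, unless something else is named, and a barrier is counted from the minimum at the reactant end of the path. Look at N2 and its links to the ring carbons C4 and C8. 25% into the stretch of the path in which the bonds change, the electronic energy at B3LYP-D3(BJ)/def2-SVP in the gas phase stands at 24.2 kcal/mol above the minimum at the reactant end of the path; C4-N2 is 1.86 Å long (bond order 0.66), C8-N2 is 1.51 Å long (0.85).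

Where does the transition state lie? The transition state comes at 36% of the stretch of the path in which the bonds change. The climb to this saddle point comes out as a 26.2 kcal/mol barrier in electronic energy above the minimum at the reactant end of the path at B3LYP-D3(BJ)/def2-SVP in the gas phase. Beside it stands a 32.0 kcal/mol barrier in electronic energy above the minimum at the reactant end of the path at ωB97M-V/def2-TZVP//B3LYP-D3(BJ)/def2-SVP in the gas phase.

At this saddle point, which of the two ring bonds has come further? At the transition state, C4-N2 is further along than C8-N2. And how far have the bond changes come there? Judged by how far the bond changes have come at the transition state, 34% on average (under 40% early, over 60% late), the transition state is early; the per cent of the stretch says where it lies on the way, which is another measure.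

On the other side of the saddle point, C4-N2 and C8-N2 are the bonds to read again. 51% into the stretch of the path in which the bonds change, the electronic energy at B3LYP-D3(BJ)/def2-SVP in the gas phase stands at 22.9 kcal/mol above the minimum at the reactant end of the path; C4-N2 is 2.17 Å long (bond order 0.25), C8-N2 is 1.66 Å long (0.62).

At 51% of that stretch the path is not yet at its end: the energy there lies 53.6 kcal/mol above the minimum at the product end of the path. The step as drawn comes with a reaction energy of -30.7 kcal/mol in electronic energy between the minima at the two ends of the path at B3LYP-D3(BJ)/def2-SVP in the gas phase.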